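`C[Se@@:6](=[O:2])[CH2:7]/[CH:3]=[CH:1]/c1ccco1`

On the selenium atom Se6 sit a methyl group and the oxygen O2. Next to Se6 stands the methylene carbon C7, and at the other end of the three-carbon chain C7, C3, C1 a furan ring sits on C1. The reaction as drawn is `C[Se@@:6](=[O:2])[CH2:7]/[CH:3]=[CH:1]/c1ccco1>>C[Se:6][O:2][C@H:1](c1ccco1)[CH:3]=[CH2:7]`. The step drawn here, read from left to right, is a [2,3]-sigmatropic rearrangement of an allylic sulfoxide or selenoxide (the Mislow-Evans type).

What does the reactant hold at each reacting atom? Se6 carries three groups: the methyl group, O2 by a double bond as drawn, and C7 by a single bond. Se6 is a stereocentre as drawn. C7 bears two hydrogens and joins Se6 to C3. C3 and C1 each bear one hydrogen and share the double bond of the chain, drawn trans, with C7 on C3 and the furan ring on C1 on opposite sides. The furan ring is joined to C1 through the ring carbon next to its oxygen.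

Which bonds change? C1-O2 forms and C7-Se6 breaks. C3-C7 rises to a double bond, C1-C3 drops to a single bond, and Se6-O2 drops to a single bond. At the saddle point the reacting atoms Se6, O2, C1, C3 and C7 form a ring of five atoms.

What is new in the product, `[CH2:7]=[CH:3][C@H:1]([O:2][Se:6]C)c1ccco1`? C1 now bears O2 beside its hydrogen, the furan ring and C3, and it is a stereocentre as drawn. The chain ends in a vinyl group, C3 and C7. Se6 now bears the methyl group and O2.

The geometries come from B3LYP-D3(BJ)/def2-SVP; the barriers, electronic energies in the gas phase, count from the reactant at its lowest located minimum. Between B3LYP-D3(BJ)/def2-SVP and B3LYP-D3(BJ)/def2-TZVP this step's barrier moves by +2.1 kcal/mol: from 10.8 kcal/mol to 12.9 kcal/mol. In its class, 114 steps computed alike, the same change comes to +5.9 kcal/mol in the median and to between +2.4 kcal/mol and +7.3 kcal/mol in eight of ten: this step lies under the lower end of that span. Add the class's median to a barrier at B3LYP-D3(BJ)/def2-SVP: in eight of ten or more of these steps the sum lay within 3.5 kcal/mol of the barrier at B3LYP-D3(BJ)/def2-TZVP; on a next step of the class allow for as much. This step's own sum, 16.7 kcal/mol, misses its barrier at B3LYP-D3(BJ)/def2-TZVP by 3.8 kcal/mol: more than the allowance; with nothing added the two barriers lie 2.1 kcal/mol apart; this step is itself among the 114 steps counted.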